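The question is what the barrier of one step comes to at two levels of theory, where the step stands among its class, and what to allow for on a next step of that class. As drawn, the step is `CC(O)[CH:3]([OH:9])[C:2](O)=[O:8]>>CC(O)[C:3](=[O:9])[CH:2](O)[OH:8]`: C2 is the carbon of a carboxylic acid group, with O8 as its carbonyl oxygen, and the neighbouring C3 bears the hydroxyl group O9-H9 and the hydrogen H3. The steps of one class all share one pattern of changing bonds between the same elements; in this step a carbon-hydrogen bond forms, a hydrogen-oxygen bond forms, a carbon-hydrogen bond breaks, a hydrogen-oxygen bond breaks, a carbon-oxygen single bond becomes a double bond and a carbon-oxygen double bond becomes a single bond; the members are steps that start from one molecule, taken from two public data sets and computed anew. In the steps of one class the same bonds change and the same ones share an atom; the members have at most 10 non-hydrogen atoms. The reactant is a four-carbon acid: C2 bears a further hydroxyl group, and C3 is joined to a carbon that bears a methyl group and a hydroxyl group. Two hydrogens travel in this one step, both from the C3 end of the molecule to the C2 end. H3 passes from carbon to carbon: C3-H3 breaks and C2-H3 forms. H9 passes from oxygen to oxygen: O9-H9 breaks and O8-H9 forms. C3-O9 rises to a double bond, and C2-O8 drops to a single bond. At the saddle point, C2, H3, C3, O9, H9 and O8 form a ring of six atoms. New in the product are a ketone group at C3 and, at C2, a carbon bearing the former H3 and two hydroxyl groups, one of them O8-H9. The geometries come from B3LYP-D3(BJ)/def2-SVP; the barriers, electronic energies in the gas phase, count from the minimum at the reactant end of the path. This step's barrier is 58.9 kcal/mol at M06-2X/def2-TZVP and 57.8 kcal/mol at ωB97M-V/def2-TZVP: it moves by -1.1 kcal/mol. Among the 80 steps of its class computed alike the median move is -0.9 kcal/mol; between -1.5 kcal/mol and -0.3 kcal/mol lie eight of ten: this step lies inside that span. Take the barrier at M06-2X/def2-TZVP of a next step computed alike and add the median of its class; the barrier at ωB97M-V/def2-TZVP should lie within 0.6 kcal/mol of that: in the class itself that held for eight of ten or more of the steps. Left as it stands, this step's 58.9 kcal/mol at M06-2X/def2-TZVP lies 1.1 kcal/mol from its barrier at ωB97M-V/def2-TZVP; the sum with the median, 58.0 kcal/mol, is 0.2 kcal/mol off, within the allowance. This step is one of the 80 steps counted.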